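On seeing `[CH2:5]=[CH:3]/[CH:9]=[C:6](\[CH:8]=[CH2:7])c1cccnc1` the forecaster thought of a six-electron ring closure. The drawn structure has a triene chain running C5, C3, C9, C6, C8, C7, with the pyridyl group on C6. The product `[CH:3]1=[CH:9][C:6](c2cccnc2)=[CH:8][CH2:7][CH2:5]1` is a six-membered ring with two double bonds left. C5-C7 forms between the two methylene ends. In the drawing C5-C3, C9-C6 and C8-C7 each drop to a single bond, and C3-C9 and C6-C8 each rise to a double bond.

The forecaster reasoned that all of this would happen in one concerted event, with the six carbons pictured as a loop. It expected the new bond between the chain ends to be still long at the saddle point, beyond a normal single bond, and it expected the inner bonds to be evenly delocalized. The forecaster judged that bond formation would be roughly midway and that the alternation of the inner bonds would be in the course of inverting, so it expected a central transition state. For the barrier, the forecaster assumed that the pyridyl group on an inner carbon would neither help nor hurt the cyclic electron array by much. It thought that some conjugation of the reactant would be lost on closure. The forecaster also reasoned that turning both vinyl ends from the lowest extended minimum into the reactive arrangement would add to the free-energy cost of a parent triene closure.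

Now the calculation, geometry before energy. The optimised saddle point has a single imaginary frequency of 574i cm-1, and along the path the bonds change in one stage. The distance between the chain ends comes out as C5-C7 measuring 2.26 Å at the transition state, against C5-C7 measuring 1.53 Å at the product end of the path. On that distance: the blind forecast of 2.15 Å for C5-C7 at the transition state is 0.11 Å shorter than the calculated value and counts as a hit.

Next question: how far have the bonds come at that point? A note to self on definitions: the charges are IAO charges and the bond orders are of Wiberg's kind, in the IAO basis, at B3LYP-D3(BJ)/def2-SVP. The new bond shows a bond order of 0.42 for C5-C7 at the transition state, and C5-C7 has covered 41% of the way to its product bond order. The three bonds of the chain that start out drawn double stand at a bond order of 1.48 for C5-C3, a bond order of 1.38 for C9-C6 and a bond order of 1.49 for C8-C7. The two that start out drawn single stand at a bond order of 1.44 for C3-C9 and a bond order of 1.36 for C6-C8. The blind forecast that the transition state would be central holds: the transition state is central.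

The charges on the chain ends are worth a line too. C5 carries a charge of -0.27 e on C5 at the reactant end of the path and a charge of -0.27 e on C5 at the transition state. C7 carries a charge of -0.27 e on C7 at the reactant end of the path and a charge of -0.26 e on C7 at the transition state.

Then the energies, with the convention noted once: barriers are counted from the reactant at its lowest located minimum; unless something else is named they are given in free energy (harmonic, 1 atm), in the gas phase, at ωB97M-V/def2-TZVP//B3LYP-D3(BJ)/def2-SVP. For the surroundings, going from the gas phase to the SMD (solvation model based on density) continuum model of toluene at B3LYP-D3(BJ)/def2-SVP, in electronic energy, moves the barrier, counted from the reactant at its lowest located minimum, by 0.8 kcal/mol, which counts as about the same. Likewise, going from the gas phase to the SMD (solvation model based on density) continuum model of acetonitrile at B3LYP-D3(BJ)/def2-SVP, in electronic energy, moves the barrier, counted from the reactant at its lowest located minimum, by 0.9 kcal/mol, which counts as about the same. The ring closure as a whole has a reaction energy of -17.9 kcal/mol in free energy (harmonic, 1 atm) between the separate, relaxed molecules of the two sides at ωB97M-V/def2-TZVP//B3LYP-D3(BJ)/def2-SVP in the gas phase. Across the methods, with the saddle point and the minima on both sides kept as optimised at B3LYP-D3(BJ)/def2-SVP, the barrier in free energy (harmonic, 1 atm) above the reactant at its lowest located minimum in the gas phase comes to 27.0 kcal/mol at B3LYP-D3(BJ)/def2-SVP, 27.1 kcal/mol at B3LYP-D3(BJ)/6-31G(d), 28.6 kcal/mol at M06-2X/6-31G(d), 29.7 kcal/mol at M06-2X/def2-TZVP and 29.7 kcal/mol at ωB97M-V/def2-TZVP. As to the height of the climb, the blind forecast of 31.0 kcal/mol for the barrier in free energy (harmonic, 1 atm) above the reactant at its lowest located minimum at ωB97M-V/def2-TZVP//B3LYP-D3(BJ)/def2-SVP in the gas phase lies 1.3 kcal/mol over the calculated value and counts as a hit.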